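`O=[C:6]1[CH2:3][C@@H:1](c2ccccc2F)[O:9]1`

Two bonds have to break in this step, C3-C1 and O9-C6, and none forms. C3-C6 rises to a double bond, and C1-O9 rises to a double bond. The reactant `O=[C:6]1[CH2:3][C@@H:1](c2ccccc2F)[O:9]1` is drawn as a four-membered ring with a carbonyl group and a fluorophenyl substituent. C6 carries the carbonyl oxygen, C3 is a methylene group, the fluorophenyl ring stands on C1, and O9 links C1 and C6. The ring opens into two molecules: `[CH2:3]=[C:6]=O`, which holds C6 and C3, and `[O:9]=[CH:1]c1ccccc1F`, which holds C1 and O9. How high is the saddle point between these structures? And once a height is named, what does that number stand for: does it stay put when vibrations, heat terms and a standard state enter, and which way does each of them move it?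

A number needs a convention. Unless something else is named, an energy here is an electronic energy at ωB97M-V/def2-TZVP on geometries from B3LYP-D3(BJ)/def2-SVP in the gas phase, and a barrier is counted from the reactant at its lowest located minimum. For this cleavage the calculation gives a barrier in electronic energy above the reactant at its lowest located minimum at ωB97M-V/def2-TZVP//B3LYP-D3(BJ)/def2-SVP in the gas phase that comes to 56.5 kcal/mol. The vibrations enter next, and with the zero-point energy the same saddle point has a barrier in electronic energy with zero-point energy above the reactant at its lowest located minimum at ωB97M-V/def2-TZVP//B3LYP-D3(BJ)/def2-SVP in the gas phase that comes to 53.5 kcal/mol. Enthalpy is the next kind of energy, and the computed step has a barrier in enthalpy above the reactant at its lowest located minimum at ωB97M-V/def2-TZVP//B3LYP-D3(BJ)/def2-SVP in the gas phase that comes to 53.9 kcal/mol. Free energy comes after it, with a barrier in free energy (harmonic, 1 atm) above the reactant at its lowest located minimum at ωB97M-V/def2-TZVP//B3LYP-D3(BJ)/def2-SVP in the gas phase that comes to 53.6 kcal/mol for the cleavage.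

The treatment of low modes after Grimme gives each vibration an entropy between that of a harmonic oscillator and that of a free rotor, the closer to the rotor the softer the vibration, while zero-point energy and enthalpy stay harmonic. With that treatment the computed cleavage has a barrier in free energy (low modes after Grimme, 1 atm) above the reactant at its lowest located minimum at ωB97M-V/def2-TZVP//B3LYP-D3(BJ)/def2-SVP in the gas phase that comes to 53.4 kcal/mol.

The standard state remains as the last choice. For harmonic vibrations the step then has a barrier in free energy (harmonic, 1 M) above the reactant at its lowest located minimum at ωB97M-V/def2-TZVP//B3LYP-D3(BJ)/def2-SVP in the gas phase that comes to 53.6 kcal/mol. With the low modes after Grimme on that same standard state, the calculation arrives at a barrier in free energy (low modes after Grimme, 1 M) above the reactant at its lowest located minimum at ωB97M-V/def2-TZVP//B3LYP-D3(BJ)/def2-SVP in the gas phase that comes to 53.4 kcal/mol.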